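Take the ring of reacting atoms at the saddle point of `CC(C)C[S@@:7]([S:9][CH3:8])=[O:2]>>[CH2:8]=[S:9].CC(C)C[S:7][OH:2]`: five atoms, namely H8, C8, S9, S7 and O2. Now read the drawing around that ring, the way I read any scheme before trusting a number. C8 is a methyl carbon on S9. S7 carries S9, the oxygen O2 and a branched four-carbon chain. The H8-O2 bond forms, the H8-C8 bond breaks and the S9-S7 bond breaks. C8-S9 rises to a double bond and S7-O2 drops to a single bond. Two molecules leave, `C=S` and `CC(C)CSO`. The step drawn here, read from left to right, is a syn elimination of a thiosulfinate over five centres, giving a thiocarbonyl compound and a sulfenic acid.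

The saddle point and the minima on both sides were optimised at B3LYP-D3(BJ)/def2-SVP in the gas phase. Every other level here is a single point on those geometries. Two questions matter to anyone reading such a result. How high is the barrier at each level? And what is the reaction energy at each?

What follows is electronic energy at B3LYP-D3(BJ)/def2-SVP in the gas phase, with each barrier counted from the reactant at its lowest located minimum, wherever nothing else is named. The starting figure is an 18.2 kcal/mol barrier in electronic energy above the reactant at its lowest located minimum at B3LYP-D3(BJ)/def2-SVP in the gas phase. For the whole step, the calculation gives a reaction energy that comes to 21.5 kcal/mol in electronic energy between the separate, relaxed molecules of the two sides at B3LYP-D3(BJ)/def2-SVP in the gas phase.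

Next in line is a 23.4 kcal/mol barrier in electronic energy above the reactant at its lowest located minimum at B3LYP/6-31G(d)//B3LYP-D3(BJ)/def2-SVP in the gas phase. Its partner for the whole step is a reaction energy that comes to 18.7 kcal/mol in electronic energy between the separate, relaxed molecules of the two sides at B3LYP/6-31G(d)//B3LYP-D3(BJ)/def2-SVP in the gas phase. Set beside the starting figure, going from B3LYP-D3(BJ)/def2-SVP to B3LYP/6-31G(d)//B3LYP-D3(BJ)/def2-SVP, in electronic energy in the gas phase, raises the barrier, counted from the reactant at its lowest located minimum, by 5.2 kcal/mol.

Then come two levels that share one functional and differ in basis set. The first of them brings an 18.9 kcal/mol barrier in electronic energy above the reactant at its lowest located minimum at PBE0-D3(BJ)/def2-SVP//B3LYP-D3(BJ)/def2-SVP in the gas phase. Alongside it stands a reaction energy that comes to 24.7 kcal/mol in electronic energy between the separate, relaxed molecules of the two sides at PBE0-D3(BJ)/def2-SVP//B3LYP-D3(BJ)/def2-SVP in the gas phase. As for the shift, going from B3LYP-D3(BJ)/def2-SVP to PBE0-D3(BJ)/def2-SVP//B3LYP-D3(BJ)/def2-SVP, in electronic energy in the gas phase, moves the barrier, counted from the reactant at its lowest located minimum, by 0.7 kcal/mol: the two values count as about the same. The second of the pair brings a 27.1 kcal/mol barrier in electronic energy above the reactant at its lowest located minimum at PBE0-D3(BJ)/def2-TZVP//B3LYP-D3(BJ)/def2-SVP in the gas phase. The step as a whole has a reaction energy that comes to 33.3 kcal/mol in electronic energy between the separate, relaxed molecules of the two sides at PBE0-D3(BJ)/def2-TZVP//B3LYP-D3(BJ)/def2-SVP in the gas phase. Again against the starting figure, going from B3LYP-D3(BJ)/def2-SVP to PBE0-D3(BJ)/def2-TZVP//B3LYP-D3(BJ)/def2-SVP, in electronic energy in the gas phase, raises the barrier, counted from the reactant at its lowest located minimum, by 8.9 kcal/mol.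

Last come two levels that keep the basis set of the level just named and change the functional. One of them returns a 29.6 kcal/mol barrier in electronic energy above the reactant at its lowest located minimum at ωB97M-V/def2-TZVP//B3LYP-D3(BJ)/def2-SVP in the gas phase. With it goes a reaction energy that comes to 26.3 kcal/mol in electronic energy between the separate, relaxed molecules of the two sides at ωB97M-V/def2-TZVP//B3LYP-D3(BJ)/def2-SVP in the gas phase. Its shift is plain enough: going from B3LYP-D3(BJ)/def2-SVP to ωB97M-V/def2-TZVP//B3LYP-D3(BJ)/def2-SVP, in electronic energy in the gas phase, raises the barrier, counted from the reactant at its lowest located minimum, by 11.4 kcal/mol. The other returns a 30.4 kcal/mol barrier in electronic energy above the reactant at its lowest located minimum at ωB97X-D/def2-TZVP//B3LYP-D3(BJ)/def2-SVP in the gas phase. The calculation pairs this with a reaction energy that comes to 27.5 kcal/mol in electronic energy between the separate, relaxed molecules of the two sides at ωB97X-D/def2-TZVP//B3LYP-D3(BJ)/def2-SVP in the gas phase. The final comparison is this one: going from B3LYP-D3(BJ)/def2-SVP to ωB97X-D/def2-TZVP//B3LYP-D3(BJ)/def2-SVP, in electronic energy in the gas phase, raises the barrier, counted from the reactant at its lowest located minimum, by 12.2 kcal/mol.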